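`CC[S@:1](=O)CC#N.C[C:5](=[O:9])[O:8][OH:4]`

Start with what sits at the reacting atoms. S1 is a sulfur that already carries one oxygen, and beside it an ethyl group and a methylene bearing the cyano group. In the other molecule, O4 carries H4 and is joined to O8. O8 stands on the carbonyl carbon C5, which also holds O9 and a methyl group. What has to be known at the outset is which bonds the drawing demands. The step as drawn is `CC[S@:1](=O)CC#N.C[C:5](=[O:9])[O:8][OH:4]>>CC[S@:1](=O)(CC#N)=[O:4].C[C:5]([OH:9])=[O:8]`.

Read across the arrow, S1-O4 forms, O4-O8 breaks, O4-H4 breaks and H4-O9 forms. So O4 passes to the sulfur, and H4 passes to O9. On the acid side, C5-O9 drops to a single bond and O8-C5 rises to a double bond. As drawn, from left to right, this step is an oxidation of a sulfoxide to a sulfone by a peracid. The barrier is computed for the neutral sulfoxide and the neutral peracid in the gas phase, so it gives no rate, and this step alone does not show how a sulfoxide compares with its sulfide.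

What can be asked of the calculation, then? The saddle point and the minima on both sides were optimised at B3LYP-D3(BJ)/def2-SVP, and each other level here is a single point on those geometries. How high is the saddle point at each level? Which way does each single point shift the barrier, and by how much? One convention has to stand in place: energies are given in electronic energy at B3LYP-D3(BJ)/def2-SVP in the gas phase, unless something else is named, and a barrier is counted from the separated molecules.

Take the differences ahead of the values. What does the change to the single point with the triple-zeta Pople-type basis do? Set against B3LYP-D3(BJ)/def2-SVP, ωB97X-D/6-311+G(d,p)//B3LYP-D3(BJ)/def2-SVP raises the barrier, counted from the separated molecules, by 9.3 kcal/mol, both in electronic energy in the gas phase. And the remaining single point? Set against B3LYP-D3(BJ)/def2-SVP, ωB97X-D/def2-TZVP//B3LYP-D3(BJ)/def2-SVP raises the barrier, counted from the separated molecules, by 10.5 kcal/mol, both in electronic energy in the gas phase.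

Those are differences, and a careful reader still needs the barriers themselves. In the same order of levels, the barrier in electronic energy above the separated molecules in the gas phase, always with the saddle point and the minima on both sides as optimised at B3LYP-D3(BJ)/def2-SVP, comes to 8.8 kcal/mol at B3LYP-D3(BJ)/def2-SVP, 18.1 kcal/mol at ωB97X-D/6-311+G(d,p) and 19.3 kcal/mol at ωB97X-D/def2-TZVP.

One question is left: how far apart do the two sides of the arrow lie? The calculation gives a reaction energy of -51.1 kcal/mol at B3LYP-D3(BJ)/def2-SVP in the gas phase, in electronic energy, between the separate, relaxed molecules of the two sides. Next comes a reaction energy of -56.2 kcal/mol at ωB97X-D/6-311+G(d,p)//B3LYP-D3(BJ)/def2-SVP in the gas phase, in electronic energy, between the separate, relaxed molecules of the two sides. The remaining single point brings a reaction energy of -70.4 kcal/mol at ωB97X-D/def2-TZVP//B3LYP-D3(BJ)/def2-SVP in the gas phase, in electronic energy, between the separate, relaxed molecules of the two sides.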